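`C[N+:1]([B-:3](F)(F)[CH2:6][C:9](c1cccnc1)=[CH2:7])=[CH2:5]`

The bond to be made is C7-C5 and the bond to be broken is C6-B3, in the reaction `C[N+:1]([B-:3](F)(F)[CH2:6][C:9](c1cccnc1)=[CH2:7])=[CH2:5]>>C[N:1]([B:3](F)F)[CH2:5][CH2:7][C:9](c1cccnc1)=[CH2:6]`. The step drawn here, read from left to right, is a transfer of the allyl group from boron to the imine carbon within the adduct of an allylborane with an imine, over a ring of six, giving an aminoborane. The reactant is one uncharged molecule that carries two formal charges: N1 bears the positive charge, B3 bears the negative charge, and a single bond joins these two atoms. N1 also carries a methyl group and a double bond to C5, a methylene carbon, and this is the imine unit of the adduct. B3 has four neighbours: N1, two fluorine atoms and the methylene carbon C6. C6 is attached to C9, and C9 carries a double bond to the terminal methylene carbon C7. The third substituent on C9 is a pyridine ring, joined through the ring carbon meta to the ring nitrogen. The new bond thus links two methylene carbons, the imine carbon C5 and the alkene end C7. In the same step, N1-C5 drops to a single bond, C7-C9 drops to a single bond, and C9-C6 rises to a double bond. New in the product is a chain running from N1 through C5 and C7 to C9, and C9 now ends in the methylene group C6. Boron has three neighbours there, two fluorine atoms and N1, and neither B3 nor N1 carries a formal charge. Both barriers are electronic energies in the gas phase, counted from the reactant at its lowest located minimum, on geometries from B3LYP-D3(BJ)/def2-SVP. The transition state computed for this step is a boat; the chair lies lower in energy. This step's barrier reads 13.7 kcal/mol at B3LYP/def2-SVP and 13.1 kcal/mol at B3LYP-D3(BJ)/def2-SVP, a move by -0.6 kcal/mol. The 192 steps of its class computed alike show -1.5 kcal/mol in the median for that change, eight of ten between -2.7 kcal/mol and -0.6 kcal/mol: this step lies at the upper edge of that span. The class's median added to the barrier at B3LYP/def2-SVP estimates the barrier at B3LYP-D3(BJ)/def2-SVP for a next step computed alike, 1.2 kcal/mol being the allowance: no fewer than eight of ten counted steps lay within the allowance. Left as it stands, this step's 13.7 kcal/mol at B3LYP/def2-SVP lies 0.6 kcal/mol from its barrier at B3LYP-D3(BJ)/def2-SVP; with the median added the sum reads 12.2 kcal/mol and misses by 0.9 kcal/mol: within the allowance; here the barrier at B3LYP/def2-SVP taken as it is lies nearer than the sum. This step is itself among the 192 steps counted.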